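Which groups sit on the reacting atoms in this step, `O=[N+]([O-])c1ccc(-c2cc[c:5](-[c:7]3[n:4][o:1][c:6](=O)[o:8]3)cc2)cc1>>O=[C:6]=[O:1].O=[N+]([O-])c1ccc(-c2cc[c:5]([N:4]=[C:7]=[O:8])cc2)cc1`? C5 is a carbon of a benzene ring; para to it that ring carries a second benzene ring, and this one bears a nitro group at its own para position. The step drawn here, read from left to right, is a loss of carbon dioxide from a dioxazolone to an isocyanate (the Lossen type). What does the reactant `O=[c:6]1[o:1][n:4][c:7](-[c:5]2ccc(-c3ccc([N+](=O)[O-])cc3)cc2)[o:8]1` hold beyond that aryl group? A five-membered ring of C7, N4, O1, C6 and O8, with no hydrogen on any of these atoms. C7 is bonded to C5, N4 and O8. N4 has O1 as its other neighbour in the ring. C6 lies between O1 and O8 and carries a carbonyl oxygen outside the ring. Now, which bonds change? Three bonds break: N4-O1, C6-O8 and C5-C7. The ring opens at two places, and the aryl group comes away from C7. One bond forms, C5-N4, and it puts the aryl group on the ring nitrogen. Two other bonds change their order: C7-O8 rises to a double bond, and O1-C6 rises to a double bond. What stands on the right? Two molecules. One is carbon dioxide, `O=[C:6]=[O:1]`, where C6 now bears O1 and its former carbonyl oxygen, each by a double bond. The other is the isocyanate `[O:8]=[C:7]=[N:4][c:5]1ccc(-c2ccc([N+](=O)[O-])cc2)cc1`, where N4 bears the aryl group through C5, and C7 bears N4 and O8, with a double bond to each. The nitro group and the second benzene ring stand on the right as they stood in the reactant. Electronic energies in the gas phase, barriers from the reactant at its lowest located minimum; both levels on geometries from B3LYP-D3(BJ)/def2-SVP. This step's barrier is 42.7 kcal/mol at B3LYP/def2-SVP and 42.3 kcal/mol at B3LYP-D3(BJ)/def2-SVP: it moves by -0.4 kcal/mol. That move has a median of -0.3 kcal/mol in its class (132 steps computed alike) and runs from -0.5 kcal/mol to -0.1 kcal/mol in eight of ten: this step lies inside that span. Add the class's median to a barrier at B3LYP/def2-SVP: in eight of ten or more of these steps the sum lay within 0.2 kcal/mol of the barrier at B3LYP-D3(BJ)/def2-SVP; on a next step of the class allow for as much. This step's own sum, 42.4 kcal/mol, misses its barrier at B3LYP-D3(BJ)/def2-SVP by 0.1 kcal/mol: within the allowance.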